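`C[C:6](C)([NH2:9])[C@:3](C)(N)[CH:2]=O`

The ring in which the bonds change has four atoms at the saddle point, N9, C2, C3 and C6, and the step it belongs to is `C[C:6](C)([NH2:9])[C@:3](C)(N)[CH:2]=O>>C[C:6](C)=[C:3](C)N.O=[CH:2][NH2:9]`. The bonds that change in this step: a carbon-nitrogen bond forms, a carbon-carbon bond breaks, a carbon-nitrogen bond breaks and a carbon-carbon single bond becomes a double bond; the members of its class, steps that start from one molecule, drawn from two public data sets and recomputed here, share this pattern. For the class it counts which bonds change and which of them share an atom, nothing else in the molecule; no member has more than 10 non-hydrogen atoms.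

The reactant `C[C:6](C)([NH2:9])[C@:3](C)(N)[CH:2]=O` is an open-chain aldehyde with one stereocentre, C3. That carbon bears a methyl group, an amino group, the formyl carbon C2 and its neighbour C6. C2 carries the double bond to oxygen and one hydrogen. C6 carries two methyl groups and the amino nitrogen N9, which has two hydrogens. Read along the skeleton, N9, C6, C3 and C2 form a chain with N9 and C2 at its ends.

One molecule gives two in this step. N9-C2 forms between those ends. C3-C2 breaks, which detaches the formyl carbon from the skeleton, and C6-N9 breaks, which detaches the nitrogen from C6. What is new in `[NH2:9][CH:2]=O`, formamide, is the bond from the carbonyl carbon C2 to N9, at the place C3 held in the reactant. What is new in `C[C:6](C)=[C:3](C)N` is a double bond: C3-C6 rises to a double bond, and C3 now bears a methyl group and an amino group on the alkene, C6 two methyl groups. This product is an enamine.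

In this class one molecule passes through the saddle point; its barriers here are measured from the minimum at the reactant end of the path, at B3LYP-D3(BJ)/def2-SVP, on that level's own geometries and harmonic frequencies, the gas ideal at 1 atm, 298.15 K. To reach a free energy of activation the electronic barrier is corrected for zero-point energy, for thermal enthalpy and, through minus the temperature times its change, for entropy. The electronic barrier of this step, 48.5 kcal/mol, becomes 47.1 kcal/mol in free energy: the correction amounts to -1.4 kcal/mol. The class is counted over 387 steps: their median correction is -1.9 kcal/mol, and four in five of them fall between -3.4 kcal/mol and -0.8 kcal/mol; the step told here lies inside that range. On a further step of the class take 1.9 kcal/mol off the electronic barrier and keep a margin of 1.5 kcal/mol: that held in at least four of five counted steps. Here: 48.5 kcal/mol less 1.9 kcal/mol leaves 46.6 kcal/mol, against 47.1 kcal/mol computed: 0.5 kcal/mol apart, inside the margin.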